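The methylene carbon of `[CH2:2]=[N+:1]=[N-:5]`, C2, carries two hydrogens and no other group. Its neighbour N1 bears the formal positive charge, and the terminal N5 bears the formal negative charge. The alkyne `C[C:3]#[C:7]c1ccc(Br)cc1` has two different ends: C3 bears a methyl group, and C7 bears a phenyl ring with bromine in the para position. With its labels, the step is drawn as `[CH2:2]=[N+:1]=[N-:5].C[C:3]#[C:7]c1ccc(Br)cc1>>C[C:3]1=[C:7](c2ccc(Br)cc2)[N:5]=[N:1][CH2:2]1`. The step drawn here, read from left to right, is a 1,3-dipolar cycloaddition of a diazo compound to an alkyne. Two bonds form: C2-C3 joins the methylene end to the methyl-bearing carbon, and N5-C7 joins the terminal nitrogen to the aryl-bearing carbon. C2-N1 drops to a single bond, and C3-C7, triple in the alkyne, is drawn double in the product ring of C2, C3, C7, N5 and N1. At the saddle point the reacting atoms form a ring of five atoms.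

That saddle point and the minima on both sides were optimised at B3LYP-D3(BJ)/def2-SVP, and every other level named here is a single point on those structures. The level is B3LYP-D3(BJ)/def2-SVP in the gas phase, the energies are given in electronic energy and a barrier is counted from the complex of the two partners, unless something else is named. How high is the barrier of this step, and how far does that number differ from level to level? How far apart do the two ends of the path lie at each level?

The shifts come one level at a time. Leaving out the dispersion term and changing the basis set at once is the opening case: going from B3LYP-D3(BJ)/def2-SVP to B3LYP/6-31G(d)//B3LYP-D3(BJ)/def2-SVP, in electronic energy in the gas phase, moves the barrier, counted from the complex of the two partners, by 0.2 kcal/mol: the two values count as about the same. The dispersion term can also be taken by itself, with the basis set kept: at B3LYP-D3(BJ)/def2-SVP, in electronic energy, the D3(BJ) dispersion term lowers the barrier, counted from the complex of the two partners, by 1.6 kcal/mol. The next level keeps the dispersion term and changes the basis set: going from B3LYP-D3(BJ)/def2-SVP to B3LYP-D3(BJ)/def2-TZVP//B3LYP-D3(BJ)/def2-SVP, in electronic energy in the gas phase, moves the barrier, counted from the complex of the two partners, by 0.7 kcal/mol: the two values count as about the same. Two further levels carry another functional and keep that basis set. In one case, going from B3LYP-D3(BJ)/def2-SVP to M06-2X/def2-TZVP//B3LYP-D3(BJ)/def2-SVP, in electronic energy in the gas phase, raises the barrier, counted from the complex of the two partners, by 3.3 kcal/mol. In the other, going from B3LYP-D3(BJ)/def2-SVP to PBE0-D3(BJ)/def2-TZVP//B3LYP-D3(BJ)/def2-SVP, in electronic energy in the gas phase, moves the barrier, counted from the complex of the two partners, by 0.6 kcal/mol: the two values count as about the same.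

Now the barriers themselves, in the same order of levels. One set of structures, the saddle point and the minima on both sides as optimised at B3LYP-D3(BJ)/def2-SVP, gives a barrier in electronic energy above the complex of the two partners in the gas phase of 20.6 kcal/mol at B3LYP-D3(BJ)/def2-SVP, 20.8 kcal/mol at B3LYP/6-31G(d), 22.2 kcal/mol at B3LYP/def2-SVP, 21.3 kcal/mol at B3LYP-D3(BJ)/def2-TZVP, 23.9 kcal/mol at M06-2X/def2-TZVP and 20.0 kcal/mol at PBE0-D3(BJ)/def2-TZVP.

Now the reaction energies, again level by level. For the level of the geometry itself, the calculation arrives at a -47.7 kcal/mol reaction energy at B3LYP-D3(BJ)/def2-SVP in the gas phase, in electronic energy, between the minima at the two ends of the path. The two plain hybrid levels come with a -48.8 kcal/mol reaction energy at B3LYP/6-31G(d)//B3LYP-D3(BJ)/def2-SVP in the gas phase, in electronic energy, between the minima at the two ends of the path and a -45.1 kcal/mol reaction energy at B3LYP/def2-SVP//B3LYP-D3(BJ)/def2-SVP in the gas phase, in electronic energy, between the minima at the two ends of the path. The next two single points carry a -43.6 kcal/mol reaction energy at B3LYP-D3(BJ)/def2-TZVP//B3LYP-D3(BJ)/def2-SVP in the gas phase, in electronic energy, between the minima at the two ends of the path and a -46.8 kcal/mol reaction energy at M06-2X/def2-TZVP//B3LYP-D3(BJ)/def2-SVP in the gas phase, in electronic energy, between the minima at the two ends of the path. The remaining single point comes to a -54.2 kcal/mol reaction energy at PBE0-D3(BJ)/def2-TZVP//B3LYP-D3(BJ)/def2-SVP in the gas phase, in electronic energy, between the minima at the two ends of the path.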